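`CC[C@@:9]1(C2CC2)[CH2:8][C:4](=O)[O:2]1>>CC[C:9](C1CC1)=[CH2:8].O=[C:4]=[O:2]`

`CC[C@@:9]1(CC#N)[CH2:8][C:4](=O)[O:2]1>>CC[C:9](CC#N)=[CH2:8].O=[C:4]=[O:2]`

Read from left to right, both reactions drawn here are of one class: each is a loss of carbon dioxide from a beta-lactone ([2+2] cycloreversion to an alkene).

The single change between the two structures is the group on C9: a cyclopropyl ring in the cyclopropyl member, a cyanomethyl group in the cyanomethyl member. All else in the two reactants is drawn alike. Each reactant is a four-membered ring of C9, C8, C4 and O2. C9 is a quaternary stereocentre, bound within the ring to O2 and C8 and outside the ring to an ethyl group and the varied group. C8 is a ring methylene, and C4 is a carbonyl carbon bound to O2. In both members two ring bonds break, C8-C4 and C9-O2. C8-C9 rises to a double bond, and O2-C4 gains double-bond character. The varied group stands directly on C9, a reacting atom that loses its bond to O2 and keeps the group. In the cyclopropyl member the three-membered ring is joined to C9 through one of its carbons. In the cyanomethyl member a methylene is bound to C9, and the cyano group stands on that methylene. The products are carbon dioxide, which holds C4 and O2, and an alkene whose C9 carries the ethyl group and the varied group and whose C8 is a terminal methylene.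

One set of geometries, from the gas phase, serves both media; either member's barrier starts from the reactant at its lowest located minimum; gaps of 1.0 kcal/mol or less are left uncalled; every barrier below is an electronic energy at B3LYP-D3(BJ)/def2-SVP.

In the gas phase the calculation gives 31.4 kcal/mol for the cyclopropyl member and 35.8 kcal/mol for the cyanomethyl member: the two lie 4.4 kcal/mol apart, and the cyclopropyl member has the lower barrier.

In a conductor-like polarizable continuum model of acetonitrile the barrier is 23.8 kcal/mol for the cyclopropyl member and 33.6 kcal/mol for the cyanomethyl member; the cyclopropyl member's is the lower by 9.8 kcal/mol.

With the change of medium the cyclopropyl member's barrier moves by -7.6 kcal/mol and the cyanomethyl member's by -2.2 kcal/mol; the cyanomethyl member's barrier less the cyclopropyl member's makes a gap of +4.4 kcal/mol before the change and of +9.8 kcal/mol after, a move of 5.4 kcal/mol.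

Across 196 counted pairs of 106 reactions in this class, the median size of a barrier's move is 4.3 kcal/mol, that of a gap's move 1.4 kcal/mol; 3.1 kcal/mol or less holds for eight of ten gaps; of the 151 pairs whose gap is called in the gas phase, the order is kept in the conductor-like model of acetonitrile by 140, turned round by none and too close to call for 11; this pair is among those counted.

As for a further pair of this class, what the gap is in the gas phase serves as the estimate in the conductor-like model of acetonitrile, and 3.1 kcal/mol is what eight of ten keep within; a single barrier is another matter: its median move, 4.3 kcal/mol, is at least twice the gap's, 1.4 kcal/mol; these numbers leave aside how near the continuum model comes to the truth.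

With 5.4 kcal/mol, the move of this pair's gap lies beyond the 3.1 kcal/mol that eight of ten keep; and the order stands: the lower barrier is the cyclopropyl member's in the gas phase and in the conductor-like model of acetonitrile.

How often such an estimate holds was counted on some computed cases of the class; for further cases it may hold less often.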